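`CCC(=O)C[CH2:1][C:3](C)(C)[Se@@:4](C)=[O:7]`

Take nothing on trust, and begin with what the drawing demands. H1-O7 forms, H1-C1 breaks and C3-Se4 breaks in `CCC(=O)C[CH2:1][C:3](C)(C)[Se@@:4](C)=[O:7]>>CCC(=O)C[CH:1]=[C:3](C)C.C[Se:4][OH:7]`.

As drawn, from left to right, this step is a selenoxide syn elimination.

Read the left side atom by atom. Se4 carries a methyl group and O7, and it is bonded to C3. C3 carries two methyl groups as well as Se4 and C1. C1 carries H1, a second hydrogen and the methylene group that leads to the ketone. The ketone group stands unchanged on the right side. There the former H1 is bonded to O7 and O7 stays on Se4, in `C[Se:4][OH:7]`. C1-C3 rises to a double bond in `CCC(=O)C[CH:1]=[C:3](C)C`, and Se4-O7 drops to a single bond. So H1 has to pass from C1 to O7 while Se4 parts from C3. The drawing gives two ends and nothing between them. Each claim about the stretch between has to come from the calculation.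

The setting, unless another is named: electronic energy, B3LYP-D3(BJ)/def2-SVP, the gas phase, with a barrier measured from the minimum at the reactant end of the path. Bond orders are Wiberg bond orders in the IAO basis.

Take H1 and Se4 at a point on the climb: how far is H1 from O7, how far from C1, and how long is C3-Se4? The point at 27% of the stretch of the path in which the bonds change has an electronic energy at B3LYP-D3(BJ)/def2-SVP in the gas phase of 8.7 kcal/mol above the minimum at the reactant end of the path, with 1.73 Å for H1-O7 (bond order 0.12), 1.13 Å for H1-C1 (0.81), 2.38 Å for C3-Se4 (0.63).

Where does the transition state lie? 53% of the stretch of the path in which the bonds change lies before the transition state.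

How high is that saddle point? The calculation gives a barrier of 13.7 kcal/mol at B3LYP-D3(BJ)/def2-SVP in the gas phase, in electronic energy, above the minimum at the reactant end of the path. Beside it stands a barrier of 21.9 kcal/mol at ωB97M-V/def2-TZVP//B3LYP-D3(BJ)/def2-SVP in the gas phase, in electronic energy, above the minimum at the reactant end of the path.

Counted over all three bonds, how far has the change in bond order come at that saddle point? The three forming and breaking bonds have made 44% of their change in bond order at the transition state, on average: by that measure (under 40% early, over 60% late) it is central; where it lies on the way, in per cent of the stretch, is another measure.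

Is H1-C1 any further along there than H1-O7? At the transition state, H1-C1 and H1-O7 are about equally far along. And C3-Se4 against H1-C1? C3-Se4 and H1-C1 are about equally far along at the transition state.

Over the whole stretch, do H1-C1 and H1-O7 change together or one after the other? Along the path H1-C1 and H1-O7 change together. And where does each bond reach its midpoint? H1-O7 is half changed at 56% of the stretch of the path in which the bonds change, H1-C1 is half changed at 55% of that stretch, and C3-Se4 is half changed at 54% of that stretch. The path has a single stage.

Back to H1 and to C3-Se4: where do they stand beyond the saddle point? The point at 74% of the stretch of the path in which the bonds change has an electronic energy at B3LYP-D3(BJ)/def2-SVP in the gas phase of 3.0 kcal/mol above the minimum at the reactant end of the path, with 1.00 Å for H1-O7 (bond order 0.75), 1.72 Å for H1-C1 (0.12), 2.66 Å for C3-Se4 (0.15). The path goes on beyond the point at 74% of that stretch: the energy there is still 14.2 kcal/mol above the minimum at the product end of the path. The calculation finds a -11.2 kcal/mol reaction energy at B3LYP-D3(BJ)/def2-SVP in the gas phase, in electronic energy, between the minima at the two ends of the path.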